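`COC(=O)O[C:9]1=[CH:1][CH:3]=[CH:5][S:6][C:4]1(C)C`

Two methyl groups sit on C4, the saturated ring carbon bonded to S6, and the neighbouring ring atom C9 carries the oxygen of a methoxycarbonyloxy group. The compound `COC(=O)O[C:9]1=[CH:1][CH:3]=[CH:5][S:6][C:4]1(C)C` is a ring of six atoms, one of them sulfur. In it, C9 is double-bonded to C1, and C3 is double-bonded to C5.

What changes along the step? The reaction as drawn is `COC(=O)O[C:9]1=[CH:1][CH:3]=[CH:5][S:6][C:4]1(C)C>>COC(=O)O[C:9](/[CH:1]=[CH:3]\[CH:5]=[S:6])=[C:4](C)C`. One bond breaks: S6-C4. The ring is gone on the right-hand side, and the double bonds have moved. C4-C9 rises to a double bond, C1-C3 rises to a double bond, and S6-C5 rises to a double bond. C9-C1 drops to a single bond, and C3-C5 drops to a single bond.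

The step drawn here, read from left to right, is a six-electron ring opening of a 2H-thiopyran, in which the bond from sulfur to the saturated ring carbon breaks, to an open-chain thiocarbonyl compound with a cis middle double bond.

How high is the saddle point between ring and chain? A height needs a stated convention: unless something else is named, an energy here is an electronic energy at ωB97M-V/def2-TZVP on geometries from B3LYP-D3(BJ)/def2-SVP in the gas phase and a barrier is counted from the reactant at its lowest located minimum. The ring opening has a barrier of 31.3 kcal/mol above the reactant at its lowest located minimum, in electronic energy at ωB97M-V/def2-TZVP//B3LYP-D3(BJ)/def2-SVP in the gas phase.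

From where is that height counted? The convention names one starting point. The path through this saddle point also has a minimum of its own at its reactant end, and a count can begin there as well. From that second starting point, the calculation arrives at a barrier of 32.0 kcal/mol above the minimum at the reactant end of the path, in electronic energy at ωB97M-V/def2-TZVP//B3LYP-D3(BJ)/def2-SVP in the gas phase.

What happens to the height when the geometries stay and the level of theory changes? The structures are kept, and only the energy evaluation is exchanged. The barrier in electronic energy above the reactant at its lowest located minimum in the gas phase, always with the saddle point and the minima on both sides as optimised at B3LYP-D3(BJ)/def2-SVP, comes to 23.8 kcal/mol at B3LYP-D3(BJ)/def2-SVP, 22.8 kcal/mol at B3LYP/6-31G(d), 22.6 kcal/mol at B3LYP-D3(BJ)/6-31G(d) and 31.3 kcal/mol at ωB97M-V/def2-TZVP.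

How large is each shift against the level of the geometries themselves? In one pairing, from B3LYP-D3(BJ)/def2-SVP to B3LYP/6-31G(d)//B3LYP-D3(BJ)/def2-SVP the barrier, counted from the reactant at its lowest located minimum, moves by 1.0 kcal/mol: the two values count as about the same; both barriers are in electronic energy in the gas phase. In the other pairing, from B3LYP-D3(BJ)/def2-SVP to B3LYP-D3(BJ)/6-31G(d)//B3LYP-D3(BJ)/def2-SVP the barrier, counted from the reactant at its lowest located minimum, falls by 1.2 kcal/mol; both barriers are in electronic energy in the gas phase.

Where does the step lead, once the open-chain compound is reached? The step has a reaction energy that comes to 24.1 kcal/mol between the minima at the two ends of the path, in electronic energy at ωB97M-V/def2-TZVP//B3LYP-D3(BJ)/def2-SVP in the gas phase. The same step has a reaction energy that comes to 18.0 kcal/mol between the minima at the two ends of the path, in electronic energy at B3LYP-D3(BJ)/def2-SVP in the gas phase.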